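`C[C@:6](O)([C:7]#[CH:8])[C:2](N)=O`

Four groups sit on C6 in the reaction as drawn, `C[C@:6](O)([C:7]#[CH:8])[C:2](N)=O>>C[C:6](O)=[C:7]=[CH:8][C:2](N)=O`: a methyl group, a hydroxyl group, an ethynyl group attached through C7, and a carboxamide group attached through its carbonyl carbon C2. Its class: steps of two public data sets, computed anew, in which bonds between the same elements form, break and change their order in the same pattern.

The reactant is a tertiary propargylic alcohol and also an alpha-hydroxy primary amide, and C6, its one stereocentre as drawn, is a fully substituted carbon. C7 has two carbon neighbours, C6 and C8, and carries no substituent. C8 is the terminal alkyne carbon and bears one hydrogen. C2 bears the carbonyl oxygen and the amide nitrogen, and it is bonded to C6 by a carbon-carbon single bond.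

Four bonds change between these labelled atoms in the same step. C6-C2 breaks and C2-C8 forms, which takes the carboxamide group from C6 to the other end of the three-carbon chain. C6-C7, a single bond in the reactant, rises to a double bond. C7-C8, a triple bond in the reactant, drops to a double bond. At the saddle point the reacting atoms C2, C6, C7 and C8 form a ring of four atoms. The carbonyl oxygen and the amide nitrogen stay on C2, and the hydroxyl hydrogen stays on its oxygen.

The product is an allene with a new pair of adjacent double bonds: C6 now bears the methyl and hydroxyl groups, C7 bears no substituent, and C8 bears its hydrogen and the carboxamide group.

Counted from the minimum at the reactant end of the path: electronic energies, gas phase, geometries from B3LYP-D3(BJ)/def2-SVP throughout. At B3LYP/def2-SVP this step's barrier is 71.6 kcal/mol, at B3LYP-D3(BJ)/def2-SVP 70.8 kcal/mol: a move by -0.8 kcal/mol. That move has a median of -0.9 kcal/mol in its class (32 steps computed alike) and runs from -1.7 kcal/mol to -0.5 kcal/mol in eight of ten: this step lies inside that span. In eight of ten or more of these steps the class's median, added to the barrier at B3LYP/def2-SVP, gave the barrier at B3LYP-D3(BJ)/def2-SVP to within 0.8 kcal/mol: on a next step of the class computed alike allow for that much. For this step too the sum came within the allowance: 70.7 kcal/mol, 0.1 kcal/mol from its barrier at B3LYP-D3(BJ)/def2-SVP; without the median added the miss is 0.8 kcal/mol; this step is one of the 32 steps counted.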